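A: Take this step: `N(=C(/C)c1[c:4]([O-:6])c(ccc1)C)/c1nc(OC)nc(n1)C.C[CH2:5][Br:3]>>[CH2:5](C)[O:6][c:4]1c(/C(C)=N/c2nc(nc(OC)n2)C)cccc1C.[Br-:3]`. The forecaster thought first of the anion at O6. It reasoned that the charge would spread over the ring and on into the imine and the triazine. The forecaster judged this large anion to be much weaker than a small alkoxide.

B: Which bonds have to change?

A: O6-C5 forms and C5-Br3 breaks.

The drawing shows a halide displacement at carbon by an aryloxide.

B: Did the forecaster weigh the leaving group as well?

A: The forecaster judged bromide a good leaving group. It reasoned that a stabilized phenoxide would gain less from forming the new carbon-oxygen bond.

B: How did it get from there to a barrier?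

A: The forecaster expected the electronic energy of the transition state to lie close to that of the separated partners. It reasoned that bringing two molecules together at the standard state would cost a further amount of free energy through lost translation and rotation. The forecaster concluded that these two terms would fix the free energy barrier.

B: And the geometry?

A: The forecaster argued that a weak, delocalized nucleophile would mean a somewhat late transition state. It expected C5-Br3 to be clearly stretched from its normal length. It expected O6-C5 to remain well longer than a finished ether bond.

B: Now the calculation. What stands behind its numbers?

A: The origin of coordinates and energies is OrbMol v2, which is a neural network potential. The scale is gas-phase free energy (298 K and 1 atm, low modes treated after Grimme), from the separated molecules, except where stated.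

B: What lies between the two sides of the step?

A: The step carries a 3.2 kcal/mol reaction energy between the separated, relaxed molecules of the two sides.

B: How high is the transition state?

A: The calculation shows a barrier of 20.4 kcal/mol. The blind forecast of 15.0 kcal/mol for the barrier lay 5.4 kcal/mol too low. One initial conformer stands behind the barrier.

B: How do the reacting atoms line up there?

A: The saddle point has an angle O6-C5-Br3 of 161° at the saddle. GFN2-xTB supplied both the charges and the Wiberg bond orders.

B: How far have the bonds changed at that point?

A: The computed structure has a bond order of 0.32 for O6-C5 at the saddle point and a bond order of 0.49 for C5-Br3, beside a bond order of 1.33 for C4-O6.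

B: What about the charge on each partner?

A: The substrate has given up charge at the transition state, and the bromoethane has taken up charge at the transition state.

B: Now the lengths themselves, beginning with the new bond to oxygen.

A: The computed structure has O6-C5 at 2.03 Å in the transition state. The guess of 2.00 Å for O6-C5 ended up 0.03 Å too short. The product has O6-C5 measuring 1.46 Å in the path's last minimum.

B: And the bond to bromine?

A: The bromoethane shows C5-Br3 of length 1.98 Å at the path's reactant end, and the saddle point shows C5-Br3 measuring 2.49 Å at the saddle point. The forecast of 2.36 Å for C5-Br3 lay 0.13 Å too short. The potential was built to copy ωB97M-V in def2-TZVPD. In a polar solvent, which stabilises the halide ion, such an alkylation as a rule runs downhill; the uphill reaction energy holds for the gas phase.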